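Which bonds have to be made and broken to get from the two ketenes in `CC(C)(C)C=[C:5]=[O:7].O=[C:1]=[CH:9]Br>>CC(C)(C)/C=[C:5]1\[O:7][C:1](=O)[C@@H:9]1Br` to the product?

The step drawn here, read from left to right, is a [2+2] cycloaddition of two ketenes to a 4-alkylidene beta-lactone (the diketene type).

C9-C5 and C1-O7 are the two new bonds, and each joins an atom of one ketene to an atom of the other. C9-C1 drops to a single bond. C5-O7 drops to a single bond as well. On the left, the ketene with the tert-butyl group has C5 doubly bonded to O7 and also doubly bonded to a carbon that bears that group and one hydrogen. Its partner has C1 doubly bonded to C9 and to an oxygen of its own, and C9 bears one hydrogen and one bromine. On the right stands one molecule, and it contains a four-membered ring of three carbons and one oxygen. Inside that ring, O7 lies between C5 and C1, and C9 lies between C1 and C5. Outside the ring, C5 carries a double bond to the carbon with the tert-butyl group, and C1 carries a double bond to the oxygen it brought along. C9 has four different partners and is drawn with a defined configuration.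

The two levels differ in how the energy is computed, not in the structures: the geometries are those of B3LYP-D3(BJ)/def2-SVP; each reaction energy is taken between the separate, relaxed molecules of the two sides; electronic energies in the gas phase are used throughout. For this step the calculation gives a reaction energy of -29.7 kcal/mol at M06-2X/def2-TZVP and of -31.5 kcal/mol at ωB97M-V/def2-TZVP, a shift of -1.8 kcal/mol. For this class (134 counted steps), shifts run from -2.5 kcal/mol to -1.3 kcal/mol in eight cases of ten, with a median of -1.9 kcal/mol; this step is not among those counted; it lies inside that span. For a further step in this class, take 1.9 kcal/mol off the value at M06-2X/def2-TZVP, and the result estimates that step's reaction energy at ωB97M-V/def2-TZVP, usually to within 0.6 kcal/mol, as far as that span reaches from the median; such a margin covers the move from one level to the other and says nothing of the error left at the second. This step by the rule: -29.7 kcal/mol less 1.9 kcal/mol comes to -31.6 kcal/mol, where ωB97M-V/def2-TZVP gives -31.5 kcal/mol, 0.1 kcal/mol away, inside the margin.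

How often such an estimate holds was counted on some computed cases of the class; for further cases it may hold less often.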